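Which groups sit at the reacting atoms in `C[N-:7][N+:1]#[C:3]C(F)(F)F.CS[C:2]#[CH:4]>>CS[c:2]1[c:3](C(F)(F)F)[n:1][n:7](C)[cH:4]1`? N7 carries a methyl group and the negative formal charge. N1, next to it, carries the positive formal charge and is joined by a triple bond to C3, and C3 bears a trifluoromethyl group. In the alkyne, C2 bears a methylthio group through its sulfur, and C4 is the terminal carbon with its hydrogen.

As drawn, from left to right, this step is a 1,3-dipolar cycloaddition of a nitrile imine to an alkyne.

Which bonds are new? Two bonds form. C3-C2 joins the carbon with the trifluoromethyl group to the alkyne carbon with the sulfur, and N7-C4 joins the nitrogen with the methyl group to the terminal alkyne carbon.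

What does the product hold? A five-membered ring closes, with its two nitrogens adjacent, and N1 and N7 carry no formal charge in it. The trifluoromethyl and methylthio groups stand on neighbouring ring carbons. The drawn triple bonds C3-N1 and C2-C4 are now bonds of the ring.

Counted from the separated molecules: electronic energies, gas phase, geometries from B3LYP-D3(BJ)/def2-SVP throughout.

-1.8 kcal/mol: by so much this step's barrier moves from M06-2X/def2-TZVP, 9.1 kcal/mol, to ωB97M-V/def2-TZVP, 7.3 kcal/mol. The 112 steps of its class computed alike show -1.5 kcal/mol in the median for that change, eight of ten between -2.1 kcal/mol and -1.1 kcal/mol: this step lies inside that span. For a next step of this class computed alike, add the class's median to its barrier at M06-2X/def2-TZVP and allow 0.6 kcal/mol either way for the barrier at ωB97M-V/def2-TZVP: in the class itself that held for eight of ten or more of the steps. For this step the sum of 9.1 kcal/mol and the median is 7.6 kcal/mol; the barrier at ωB97M-V/def2-TZVP is 7.3 kcal/mol, 0.3 kcal/mol away, within the allowance; without the median the distance is 1.8 kcal/mol. This step is itself among the 112 steps counted.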